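`C/[N+:7]([O-:4])=[CH:5]/c1cccc(Cl)c1.N#C[C:3]#[C:1]C#N`

C5-C3 and O4-C1 are the two bonds to be made in `C/[N+:7]([O-:4])=[CH:5]/c1cccc(Cl)c1.N#C[C:3]#[C:1]C#N>>C[N:7]1[O:4][C:1](C#N)=[C:3](C#N)[C@@H:5]1c1cccc(Cl)c1`. The step drawn here, read from left to right, is a 1,3-dipolar cycloaddition of a nitrone to an alkyne.

The nitrone stands on the left of the arrow. Its nitrogen, N7, carries a formal positive charge and a methyl group. N7 is bonded to O4, which carries a formal negative charge and no other group, and it is doubly bonded to C5. C5 holds one hydrogen and a phenyl ring, and that ring bears one chlorine atom at a meta position. O4 and C5 are the two ends of a three-atom unit, with N7 between them.

The alkyne has two carbons, C1 and C3, joined by a triple bond, and each of them bears one cyano group. As drawn, the two ends of the alkyne are alike, so the labels C1 and C3 tell them apart only through the new bond that each receives. C3 receives C5, and C1 receives O4.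

At the saddle point the reacting atoms C5, C3, C1, O4 and N7 form a ring of five atoms.

No atom leaves in this step: every atom of the two reactants stands in the product. C5-N7 drops to a single bond. C3-C1 is a triple bond in the alkyne and a double bond in the product.

The product is drawn as a five-membered ring. Going round it from the nitrogen, N7 is bonded to O4, O4 to C1, C1 doubly to C3, C3 to C5, and C5 back to N7. The methyl group stays on N7, and one cyano group stays on each of C1 and C3. C5 keeps its hydrogen and its chlorophenyl ring, and it is drawn as a stereocentre with one defined configuration. In the ring, C3 with its cyano group is thus bonded to C5 with its chlorophenyl ring, and C1 with its cyano group is bonded to O4. The formal charges of the nitrone are absent from the product as drawn.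

How far a bond has come means the share that it has made of its change in Wiberg bond order between the path's two ends; energies are electronic, at B3LYP-D3(BJ)/def2-SVP, in the gas phase, counted from the complex of the two partners. 13.4 kcal/mol is the barrier, -32.3 kcal/mol the reaction energy. The saddle point in numbers: C5-C3 2.27 Å (bond order 0.28) and O4-C1 1.91 Å (bond order 0.42). On the mean the two forming bonds have come 33% of their way at the saddle point; the 223 steps of its class computed alike show a median of 31%, eight of ten between 28% and 33%: this step lies at the upper edge of that span, within a point of its end. Of these steps the half with a reaction energy of -43.3 kcal/mol or under has its saddle points at a median of 29%, the other half at 32%: in this class the bonds have come less far at the saddle points of the more downhill steps; this step is of the less downhill half. Taken class by class, 87 classes computed alike: the classes' saddle points lie at a median of 27% in the third with the most downhill median reaction energies (-107.9 kcal/mol to -31.5 kcal/mol), 39% in the middle third, 51% in the third at the uphill end (-9.5 kcal/mol to +39.7 kcal/mol); this step's class, at -43.3 kcal/mol, belongs to the first third; for related steps textbooks know this direction, the more downhill the earlier the saddle point, as the Hammond postulate. In this step's class the bonds have come within 3 points of the class's median in eight of ten or more of the steps: so much to allow for on a next step of the class; less far the more downhill that next step is.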